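Bonds to make and break in `C[O:3][C:4][CH2:2]C1OCCO1>>C[O:3]/[CH:4]=[CH:2]/C1OCCO1`: H2-C4 forms and H2-C2 breaks. The step drawn here, read from left to right, is a 1,2-shift of hydrogen in a singlet carbene.

Note to self, go through the drawing atom by atom. On the left, C4 has two neighbours, O3 and C2, and holds no hydrogen. O3 carries the methyl group. C2 carries H2, a second hydrogen and the ring. That ring is five-membered with two oxygen atoms. It hangs on C2 through the ring carbon between those two oxygens, and its bonds are drawn alike on both sides. H2 moves between neighbouring atoms that are bonded to each other from the start. On the right, C2-C4 rises to a double bond, C4 holds the former H2 and O3, and C2 holds one hydrogen and the ring.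

Open points. How long are the two bonds to H2 at the saddle point, and how far has each come? Where does the saddle point lie between the two ends? Which way does charge move as H2 crosses from C2 to C4? What happens to O3-C4, drawn single on both sides? How high is the climb, and where does the step end?

Distances come next. For scale, the two ends of the path have an H2-C2 distance of 1.11 Å at the reactant end of the path and an H2-C4 distance of 1.09 Å at the product end of the path. The optimised saddle structure has H2-C4 at 1.32 Å and H2-C2 at 1.34 Å at the transition state.

For the bond orders and charges below, keep in mind that bond orders are Wiberg bond orders in the IAO basis and charges are IAO charges, at B3LYP-D3(BJ)/def2-SVP. The two bonds to H2 carry a bond order of 0.46 for H2-C4 at the transition state and a bond order of 0.44 for H2-C2. In terms of progress, H2-C4 stands at 48% of its change in bond order, and H2-C2 stands at 52% of its change in bond order. H2-C2 and H2-C4 are about equally far along at the transition state. As for position, the saddle point is central, with a synchronicity of 0.96 at the transition state. How many stages does the path take? Along the path the bonds change in one stage.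

Now the two bonds beside the moving hydrogen. The carbon-carbon link and the carbon-oxygen link carry a bond order of 1.44 for C2-C4 at the transition state and a bond order of 1.20 for O3-C4.

Then charge, atom by atom, each one compared with its own starting value. The moving hydrogen appears as H2 with a charge of 0.14 e at the reactant end of the path and H2 with a charge of 0.23 e at the transition state. Its old carbon appears as C2 with a charge of -0.31 e at the reactant end of the path and C2 with a charge of -0.22 e at the transition state. Its new carbon appears as C4 with a charge of -0.01 e at the reactant end of the path and C4 with a charge of -0.11 e at the transition state.

Energy last. Convention for these notes: barriers are counted from the minimum at the reactant end of the path; unless something else is named they are given in enthalpy, in the gas phase, at ωB97M-V/def2-TZVP//B3LYP-D3(BJ)/def2-SVP. The climb comes out as a barrier in enthalpy above the minimum at the reactant end of the path at ωB97M-V/def2-TZVP//B3LYP-D3(BJ)/def2-SVP in the gas phase that comes to 21.0 kcal/mol. Where does the step end? The calculation puts it at a -45.4 kcal/mol reaction energy in enthalpy between the minima at the two ends of the path at ωB97M-V/def2-TZVP//B3LYP-D3(BJ)/def2-SVP in the gas phase.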